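The groups next to the metal come first, and the step reads `[Rh+2:2]<-1<-2<-3<-4(<-[n:5]5c(-c6nccc[cH:4]6)ncc(c5N5C[C@@H]6C[C@H]5CC6)OC)(<-[cH]5[cH]4[cH]3[cH]1[cH-]52)[O:6]C(=[O:1])C>>[Rh+2:2]<-1<-2<-3<-4<-5([c:4]6c(nccc6)-c6ncc(c([n:5]65)N5C[C@H]6CC[C@@H]5C6)OC)(<-[cH]5[cH]4[cH]1[cH-]3[cH]52)<-[O:6]=C([OH:1])C`. At the start Rh2 holds cyclopentadienyl and acetate. The pyrimidine nitrogen N5 anchors the substrate on Rh2, and the acetate sits through O6 with O1 pointing away from the metal. A pyridine ring hangs from the pyrimidine and carries C4-H4 on its edge, while a bridged amine stands on the pyrimidine carbon beside N5, with a methoxy group on the next carbon along. The step is a metalation of an aromatic carbon by rhodium, with the proton passed to a bound carboxylate. By the drawing, Rh2-C4 and H4-O1 form, and C4-H4 breaks. The drawing leaves it out, but at the start C4 is in contact with Rh2. Both energies and geometries were computed with the neural network potential OrbMol v2.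

A blind forecast came first, and it had the drawing, the kind of step and a note on the starting form, and no number. The forecaster saw an electrophilic rhodium cation, not crowded by its unsubstituted ring, and took the step for a cyclic hydrogen transfer in which O1 reached for H4. With the metal-carbon contact already in place, the forecaster judged that much of the cost had been paid and that the shift of H4 to O1 made up most of what remained. The electron-poor ring seemed to make H4 fairly acidic and C4 a weaker donor, and these two effects were thought to cancel in part. The forecaster added a little for the ring having to lie coplanar in the new metallacycle, with the bridged amine pressing on the metal fragment. The top was pictured as fairly central, with the metal-carbon bond largely formed. For the whole step, the gain of a strong aryl-rhodium bond, with the acid still held through its carbonyl oxygen, was weighed against the lost rhodium-acetate interaction and the ring strain, and the balance was thought to come out slightly downhill.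

Now the calculation, starting with the reacting bonds. At the top Rh2-C4 reads 2.16 Å; it is 2.45 Å at the outset and 2.00 Å at the finish. The guess for Rh2-C4 in the transition structure, 2.18 Å, turned out 0.02 Å too long. C4-H4 is 1.08 Å at the outset and 1.26 Å at the top. The guess for C4-H4 at the saddle, 1.34 Å, was 0.08 Å too long. At the top H4-O1 is 1.37 Å, at the finish 0.98 Å. The angle C4-H4-O1 measures 174° at the top. The other contacts around the metal come next. Rh2-N5 passes from 2.14 Å at the outset to 2.17 Å at the top and to 2.15 Å at the finish. At the outset Rh2-O6 is 2.05 Å, at the top 2.09 Å, at the finish 2.16 Å. The angle O6-Rh2-C4 measures 92° at the top. The angle N5-Rh2-C4 goes from 79° at the top to 80° at the finish.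

Last come the energies. OrbMol v2 approximates ωB97M-V/def2-TZVPD, and a small network taught at this level on similar steps corrected the electronic energies. Zero-point energy is missing from the electronic energies, and a hydrogen moves in this step. The system carries one positive charge in all, and no counterion was included. Barriers count from the starting minimum, as gas-phase electronic energy. The path crosses a saddle point 11.5 kcal/mol above the start. A single initial conformer stands behind the barrier. The barrier is counted from the form with one free carboxylate arm, not from the chelate. The guess for the barrier, 12.0 kcal/mol, proved 0.5 kcal/mol too high. The step ends 11.3 kcal/mol below its start. The guess for end minus start, -3.0 kcal/mol, was 8.3 kcal/mol too high. That leaves 22.8 kcal/mol for the reverse step. Just this step of the cycle was computed.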